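`CC(=O)/[CH:9]=[N+:8](\C)[CH2-:5].C/[CH:1]=[CH:7]/C=O`

We have two bonds to make, C9-C7 and C5-C1, and here is the reaction as drawn: `CC(=O)/[CH:9]=[N+:8](\C)[CH2-:5].C/[CH:1]=[CH:7]/C=O>>CC(=O)[C@H:9]1[N:8](C)[CH2:5][C@@H:1](C)[C@@H:7]1C=O`. The double bonds C7-C1 and C9-N8 each drop to a single bond. Let us take the partners one at a time. One partner is `CC(=O)/[CH:9]=[N+:8](\C)[CH2-:5]`: C9 carries one hydrogen and the acetyl group, N8 carries a methyl group and the formal positive charge, and C5 is a methylene end with the formal negative charge. The other partner is `C/[CH:1]=[CH:7]/C=O`, with a methyl group on C1 and the formyl group on C7. Each new bond joins an end of the chain C9, N8, C5 to one carbon of the pair C7, C1: C5 meets C1, and C9 meets C7. The product `CC(=O)[C@@H:9]1[C@@H:7](C=O)[C@H:1](C)[CH2:5][N:8]1C` has a five-membered ring with one nitrogen in it. The acetyl group stays on C9, the formyl group on C7 and the methyl group on C1, and all three of these carbons are stereocentres as drawn. As drawn, from left to right, this step is a 1,3-dipolar cycloaddition of an azomethine ylide to an alkene.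

Before we put any height on the board, we fix our terms. For the energies, unless something else is named, barriers are counted from the complex of the two partners and given in electronic energy, in the gas phase, at B3LYP-D3(BJ)/def2-SVP. For the bonds, bond orders are Wiberg bond orders in the IAO basis.

Where on the way does the transition state lie? The transition state is reached at 26% of the stretch of the path in which the bonds change. On the board we now mark the four carbons C5, C1, C9 and C7. At 25% of the stretch of the path in which the bonds change, the electronic energy at B3LYP-D3(BJ)/def2-SVP in the gas phase is 3.2 kcal/mol above the complex of the two partners, with C9-C7 at 2.67 Å (bond order 0.14), C5-C1 at 2.29 Å (0.31). How high is the climb to the transition state? The calculation gives a barrier that comes to 3.2 kcal/mol above the complex of the two partners, in electronic energy at B3LYP-D3(BJ)/def2-SVP in the gas phase. Beside it we write a barrier that comes to 5.7 kcal/mol above the complex of the two partners, in electronic energy at ωB97M-V/def2-TZVP//B3LYP-D3(BJ)/def2-SVP in the gas phase.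

How far have the bond changes come at the transition state? Judged by how far the bond changes have come at the transition state, 22% on average (under 40% early, over 60% late), the transition state is early; the per cent of the stretch says where it lies on the way, which is another measure. Which of the two new bonds has come further there? C5-C1 is further along than C9-C7 at the transition state. Do C5-C1 and C9-C7 change together or one after the other? Along the path C5-C1 changes before C9-C7. At what point has each of them made half of its change? C5-C1 has made half of its change by 36% of the stretch of the path in which the bonds change, and C9-C7 has made half of its change by 69% of that stretch. Along the path the bonds change in one stage.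

Now we go back to the four carbons at a second place on the stretch. At 48% of the stretch of the path in which the bonds change, the electronic energy at B3LYP-D3(BJ)/def2-SVP in the gas phase is 2.9 kcal/mol below the complex of the two partners, with C9-C7 at 2.50 Å (bond order 0.31), C5-C1 at 1.86 Å (0.72). The path goes on beyond the point at 48% of that stretch: the energy there is still 32.7 kcal/mol above the minimum at the product end of the path. The calculation finds a reaction energy of -35.6 kcal/mol between the minima at the two ends of the path, in electronic energy at B3LYP-D3(BJ)/def2-SVP in the gas phase. B3LYP-D3(BJ)/def2-SVP puts this step's reaction energy too high: on the same geometries ωB97M-V/def2-TZVP gives -47.1 kcal/mol.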